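`C/[CH:5]=[CH:2]/[CH2:6][B-:9](F)(F)[N+:8](C1OCCO1)=[CH2:3]`

You need two bonds in view, C5-C3, which forms, and C6-B9, which breaks, as you read them off this drawing: `C/[CH:5]=[CH:2]/[CH2:6][B-:9](F)(F)[N+:8](C1OCCO1)=[CH2:3]>>C[C@H:5]([CH2:3][N:8](C1OCCO1)[B:9](F)F)[CH:2]=[CH2:6]`.

The step drawn here, read from left to right, is a transfer of the allyl group from boron to the imine carbon within the adduct of an allylborane with an imine, over a ring of six, giving an aminoborane.

What else has to shift? Follow the atoms round the drawing. C5-C2 drops to a single bond. C2-C6 rises to a double bond. N8-C3 drops to a single bond as well.

What sits on these atoms? C5 carries a methyl group, C3 is a methylene end, and B9 carries two fluorines. N8 carries a five-membered ring with two oxygens, attached through the carbon between them. On the left, N8 has a formal plus charge and B9 a formal minus charge; on the right, both are neutral.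

That leaves you three open questions. How long are the two bonds at the saddle point, how far has each come, and how high is the climb?

Start with the geometry. The atoms C5, C3, N8, B9, C6 and C2 make up a ring of six, and its shape at the transition state is a boat. How long are the two bonds there? The optimised structure has lengths of 2.09 Å for C5-C3 and 1.88 Å for C6-B9 at the transition state. For scale, the ends of the path offer a C6-B9 distance of 1.63 Å at the reactant end of the path and a C5-C3 distance of 1.55 Å at the product end of the path.

How far has each bond come? By bond order is meant the Wiberg bond order in the IAO basis, by charge the IAO charge, at B3LYP-D3(BJ)/def2-SVP. At the saddle point you find a C5-C3 bond order of 0.45 at the transition state and a C6-B9 bond order of 0.54. C5-C3 has made 46% of its change in bond order, and C6-B9 has made 39% of its change in bond order. On average the two forming and breaking bonds stand at 42% of their change in bond order.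

And the link between nitrogen and boron? The calculation has an N8-B9 bond order of 0.88, beside an N8-C3 bond order of 1.34.

What about the charge on C3, the carbon that receives the new bond? It goes from a charge of -0.04 e on C3 at the reactant end of the path to a charge of -0.10 e on C3 at the transition state.

Where does all this place the saddle point between reactant and product? The transition state is central, and along the path the bonds change in one stage.

Now for the height. Unless something else is named, an energy here is a free energy (low modes after Grimme, 1 M) at ωB97M-V/def2-TZVP on geometries from B3LYP-D3(BJ)/def2-SVP in the gas phase and a barrier is counted from the reactant at its lowest located minimum. The calculation arrives at a barrier that comes to 15.5 kcal/mol in free energy (low modes after Grimme, 1 M) above the reactant at its lowest located minimum at ωB97M-V/def2-TZVP//B3LYP-D3(BJ)/def2-SVP in the gas phase.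

And once a continuum medium surrounds the molecule? The barrier, counted from the reactant at its lowest located minimum, rises by 2.8 kcal/mol on the way from the gas phase into the SMD (solvation model based on density) continuum model of acetonitrile, at B3LYP-D3(BJ)/def2-SVP, in electronic energy.

Where does the step end? You finish with a reaction energy of -26.6 kcal/mol in free energy (low modes after Grimme, 1 M) between the reactant and the product, each at its lowest located minimum at ωB97M-V/def2-TZVP//B3LYP-D3(BJ)/def2-SVP in the gas phase.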